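Question: which bonds change in the step `C[N+:2](C)([O-:5])[CH2:1]/[CH:4]=[CH:8]/c1ccc(C#N)cc1>>C[N:2](C)[O:5][C@@H:8](c1ccc(C#N)cc1)[CH:4]=[CH2:1]`, and how high is the barrier at its saddle point?

The bond to make is C8-O5 and the bond to break is C1-N2. Two further bonds change their order: C4-C1 rises to a double bond and C8-C4 drops to a single bond.

Start from the reactant as drawn. N2 bears a formal positive charge and four substituents: two methyl groups, O5 and the methylene carbon C1. O5 is bonded to N2 alone and bears a formal negative charge. C1 is joined to C4, and C4 is double-bonded to C8, so the five labelled atoms form an open chain that runs O5, N2, C1, C4, C8. The two ends of that chain are the atoms that join in the product. C8 also carries a phenyl ring with a cyano group at the para position, and the double bond between C4 and C8 is drawn trans.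

Now the product as drawn. O5 keeps its bond to N2 and has C8 as its second neighbour, so both formal charges are gone, and N2 is a neutral nitrogen with two methyl groups and O5 as its substituents. C1 is now the terminal methylene of a vinyl group attached to C8. C8 bears four different groups: hydrogen, the cyanophenyl ring, O5 and that vinyl group. It is a stereocentre, drawn as one configuration. No bond of the phenyl ring or the cyano group changes, and both methyl groups stay on N2. One molecule goes in and one isomeric molecule comes out, with no second reagent in the step.

The height of the barrier is a matter for the calculation.

Energies are electronic, at B3LYP-D3(BJ)/def2-SVP; the barrier is counted from the minimum at the reactant end of the path; each number in a solvent rests on single points at the gas-phase geometries and is set against the gas phase; 0.5 kcal/mol or less counts as about the same.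

The calculation finds a barrier of 8.7 kcal/mol in the gas phase for this step.

For acetonitrile, the conductor-like model raises the barrier by 4.7 kcal/mol; SMD raises it by 3.7 kcal/mol.

For toluene, the conductor-like model raises the barrier by 2.5 kcal/mol; SMD raises it by 1.8 kcal/mol.

In the conductor-like model the barrier comes out 2.2 kcal/mol higher in acetonitrile than in toluene.

The charges are IAO charges.

The labelled atoms are the methylene carbon C1, the nitrogen N2, the alkene carbons C4 and C8, and the oxygen O5: at them C8-O5 forms, C1-N2 breaks, C4-C1 rises to a double bond and C8-C4 drops to a single bond.

Signs aside, the labelled atoms bear 0.34 e less charge at the transition state than at the reactant end of the path.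

Of every 100 steps computed alike whose labelled atoms bear over 0.10 e less charge, signs aside, at the transition state, acetonitrile in the conductor-like model lowers the barrier in 31, leaves it about the same in 35 and raises it in 34: this step is one of the 34 with the higher barrier; in SMD acetonitrile raises this step's barrier. This step's gas-phase barrier is better taken from ωB97M-V/def2-TZVP, which on the same geometries gives 20.2 kcal/mol.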